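`C[C:2]#[N:8].C[C:7]1([OH:1])C[CH:9]1N`

The question is how high the barrier of the step below is, and how far that number differs from level to level. One molecule contains a three-membered ring. In this ring, C7 carries a methyl group and a hydroxyl group, the neighbouring C9 carries an amino group, and the third ring member is a methylene carbon. In the other molecule, C2 carries a methyl group and is triple-bonded to N8. The step as drawn is `C[C:2]#[N:8].C[C:7]1([OH:1])C[CH:9]1N>>C/[C:2](=[N:8]/[H])[CH:9](N)C[C:7](C)=[O:1]`. Reading across the arrow, C9-C2 forms, H1-N8 forms, C7-C9 breaks and O1-H1 breaks. C7-O1 rises to a double bond, and C2-N8 is drawn triple on the left and double on the right. At the transition state, the reacting atoms O1, H1, N8, C2, C9 and C7 form a ring of six atoms. The saddle point and the minima on both sides were optimised at B3LYP-D3(BJ)/def2-SVP, and every other level is a single point on those geometries. How high is the barrier at the geometry's own level? What does each single point give, and by how much does it differ from that number? As a convention for what comes next, energies are given in electronic energy at B3LYP-D3(BJ)/def2-SVP in the gas phase, unless something else is named, and a barrier is counted from the separated molecules. The reference number for these structures is a barrier of 33.0 kcal/mol in electronic energy above the separated molecules at B3LYP-D3(BJ)/def2-SVP in the gas phase. The first single point yields a barrier of 42.3 kcal/mol in electronic energy above the separated molecules at M06-2X/def2-TZVP//B3LYP-D3(BJ)/def2-SVP in the gas phase. The second single point yields a barrier of 42.3 kcal/mol in electronic energy above the separated molecules at ωB97M-V/def2-TZVP//B3LYP-D3(BJ)/def2-SVP in the gas phase. Now come the shifts against the geometry's own level, in the same order. For the first single point, in electronic energy in the gas phase, the change from B3LYP-D3(BJ)/def2-SVP to M06-2X/def2-TZVP//B3LYP-D3(BJ)/def2-SVP raises the barrier, counted from the separated molecules, by 9.3 kcal/mol. For the second single point, in electronic energy in the gas phase, the change from B3LYP-D3(BJ)/def2-SVP to ωB97M-V/def2-TZVP//B3LYP-D3(BJ)/def2-SVP raises the barrier, counted from the separated molecules, by 9.3 kcal/mol.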